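In the reaction `COC[CH:1]=[C:3](C)C.C[C:4](=[O:7])[O:2][OH:6]>>COC[C@H:1]1[C:3](C)(C)[O:6]1.C[C:4]([OH:7])=[O:2]`, the bonds to be made are C1-O6, C3-O6 and H6-O7, and the bonds to be broken are O6-H6 and O6-O2. As drawn, from left to right, this step is an epoxidation of an alkene by a peracid (the Prilezhaev reaction). On the left, O6 is the terminal oxygen of the peracid: it carries H6 and is bonded to O2, and O2 is bonded to C4, whose carbonyl oxygen is O7. On the right, O6 bridges C1 and C3 in a three-membered ring, C3 bears two methyl groups and C1 bears the methoxymethyl group. H6 ends up on O7, and the acid that remains has O2 as its carbonyl oxygen. C1-C3 drops to a single bond, C4-O7 drops to a single bond and O2-C4 rises to a double bond.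

The saddle point of this step and the minima on both sides were optimised at B3LYP-D3(BJ)/def2-SVP, and every other level here is a single point on those geometries. How high does the saddle point lie above the two separate molecules, what is the reaction energy, and how far do these numbers differ from level to level? The level is B3LYP-D3(BJ)/def2-SVP in the gas phase and the energies are given in electronic energy, unless something else is named; a barrier is counted from the separated molecules. For the transfer of O6 to C1 and C3, the calculation yields a 7.3 kcal/mol barrier above the separated molecules, in electronic energy at B3LYP-D3(BJ)/def2-SVP in the gas phase. The step as a whole has a reaction energy of -51.4 kcal/mol between the separate, relaxed molecules of the two sides, in electronic energy at B3LYP-D3(BJ)/def2-SVP in the gas phase.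

What do the single points give? The first of them brings a 12.4 kcal/mol barrier above the separated molecules, in electronic energy at B3LYP/6-31G(d)//B3LYP-D3(BJ)/def2-SVP in the gas phase. Its companion for the two sides of the step is a reaction energy of -49.3 kcal/mol between the separate, relaxed molecules of the two sides, in electronic energy at B3LYP/6-31G(d)//B3LYP-D3(BJ)/def2-SVP in the gas phase. From B3LYP-D3(BJ)/def2-SVP to B3LYP/6-31G(d)//B3LYP-D3(BJ)/def2-SVP the barrier, counted from the separated molecules, rises by 5.1 kcal/mol; both barriers are in electronic energy in the gas phase.

A different functional enters with the third level, whose single point brings a 16.4 kcal/mol barrier above the separated molecules, in electronic energy at ωB97X-D/6-311+G(d,p)//B3LYP-D3(BJ)/def2-SVP in the gas phase. The reaction energy that goes with it is a reaction energy of -55.8 kcal/mol between the separate, relaxed molecules of the two sides, in electronic energy at ωB97X-D/6-311+G(d,p)//B3LYP-D3(BJ)/def2-SVP in the gas phase. From B3LYP-D3(BJ)/def2-SVP to ωB97X-D/6-311+G(d,p)//B3LYP-D3(BJ)/def2-SVP the barrier, counted from the separated molecules, rises by 9.1 kcal/mol; both barriers are in electronic energy in the gas phase.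

A change of basis set alone leads to the fourth level, and its single point brings a 19.5 kcal/mol barrier above the separated molecules, in electronic energy at ωB97X-D/def2-TZVP//B3LYP-D3(BJ)/def2-SVP in the gas phase. Beside it stands a reaction energy of -53.9 kcal/mol between the separate, relaxed molecules of the two sides, in electronic energy at ωB97X-D/def2-TZVP//B3LYP-D3(BJ)/def2-SVP in the gas phase. From B3LYP-D3(BJ)/def2-SVP to ωB97X-D/def2-TZVP//B3LYP-D3(BJ)/def2-SVP the barrier, counted from the separated molecules, rises by 12.2 kcal/mol; both barriers are in electronic energy in the gas phase.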